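Which bonds are made and broken in the step `[BH3-:7][NH3+:6].C[C:9](c1c(F)c(F)c(F)c(F)c1F)=[O:4]>>[BH2:7][NH2:6].C[C@H:9](c1c(F)c(F)c(F)c(F)c1F)[OH:4]`, what sits at the reacting atoms, and what barrier does the calculation give for it?

The step drawn here, read from left to right, is a transfer of two hydrogens from an amine borane to a carbonyl group.

H6-O4 and H7-C9 are the two bonds to make; H6-N6 and B7-H7 are the two to break. The amine borane has B7 bonded to N6. B7 carries three hydrogens, H7 among them, and a formal negative charge; N6 carries three hydrogens, H6 among them, and a formal positive charge. The carbonyl partner is a ketone. Its carbonyl carbon C9 carries a methyl group and a pentafluorophenyl ring, a six-membered carbon ring in which five of the six carbons bear fluorine. O4 is the carbonyl oxygen, joined to C9 by a double bond and bearing no hydrogen. H7 passes from B7 to C9, and H6 passes from N6 to O4. C9-O4 drops to a single bond. In the alcohol product O4 is a hydroxyl oxygen, and C9 is a stereocentre that bears the former H7, O4, the methyl group and the ring, drawn with one defined configuration. In the other product each of B7 and N6 keeps two hydrogens, and neither atom carries a formal charge.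

The barriers told here are electronic energies, all at B3LYP-D3(BJ)/def2-SVP; the zero of every barrier is the separated molecules; nothing was optimised in a solvent model: the gas-phase geometries are kept, and the energy in such a model is computed on them as they are. For this step a barrier of 9.5 kcal/mol in a conductor-like polarizable continuum model of acetonitrile stands beside one of 10.9 kcal/mol in the SMD (solvation model based on density) continuum model of acetonitrile: the change of model shifts the barrier by +1.4 kcal/mol. Among the steps counted for the class, 292 in all, this change of model moves the barrier by +1.4 kcal/mol in the median; +1.1 kcal/mol to +1.6 kcal/mol covers eight of ten steps; this step belongs to those counted and lies within that span. When a further step of the class is taken up, the barrier in the SMD model of acetonitrile is estimated as the one in the conductor-like model of acetonitrile plus 1.4 kcal/mol; the margin on that is 0.3 kcal/mol (so far does the span reach from its median); no error of a continuum model is in that margin, only the spread of the shift. Put to this step, the rule gives 9.5 kcal/mol plus 1.4 kcal/mol, or 10.9 kcal/mol: to the tenth the barrier computed in the SMD model of acetonitrile; the barrier in the conductor-like model of acetonitrile, left as it is, lies 1.4 kcal/mol from the value computed in the SMD model of acetonitrile.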